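Student: How close can somebody come to this transfer of two hydrogens from the drawn structures alone?

A fair question, and this case lets us check it item by item. Begin with what the forecaster could see. It had the two reactants, the two products, the list of bonds that change, and the method by which the answer was to be found. It had no energy, no length and no bond order from the calculation. To name the molecules: partner A is `[BH3-:4][NH3+:5]`, which bears H5, H4, B4 and N5, and partner B is `C/[N:1]=[CH:9]/c1ccc(Cl)cc1`, which bears N1 and C9. The whole step is `[BH3-:4][NH3+:5].C/[N:1]=[CH:9]/c1ccc(Cl)cc1>>[BH2:4][NH2:5].C[NH:1][CH2:9]c1ccc(Cl)cc1`. Read off the drawing, H5 leaves N5 and goes to N1, while H4 leaves B4 and goes to C9. H5-N1 forms and H4-C9 forms; H5-N5 breaks and B4-H4 breaks. The bond C9-N1, drawn double in the imine, drops to a single bond in the amine.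

Now the reasoning. The forecaster pictured both hydrogens moving within one cyclic arrangement of the six reacting atoms. It reasoned that the hydrogen on boron would suit the imine carbon, and that the hydrogen on the ammonium-like nitrogen would suit the lone pair of the imine nitrogen. The forecaster thought that the chloroaryl group would help the carbon to take up H4, but that conjugation would have to be given up as C9 changed shape. The methyl group on N1 was expected to help that nitrogen to accept H5. The forecaster argued that bringing two free molecules into one arrangement would cost entropy, and that the barrier should carry this penalty. For the geometry, it reasoned that the move of H4 would be the more developed one and that H5 would still sit closer to N5. H5-N1 was therefore expected to be rather long, and H5-N5 was expected to be stretched only a little. The forecaster judged that the transition state would be central, since it pictured H4 as roughly midway.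

Turn to the optimised saddle point, and take the bonds of H5 one at a time. On the side of the imine nitrogen, the structure has H5-N1 measuring 1.27 Å at the transition state, against H5-N1 measuring 1.02 Å at the product end of the path. The blind forecast of 1.35 Å for H5-N1 at the transition state is 0.08 Å longer than the calculated value and counts as a hit. On the side that H5 is leaving, the calculation finds H5-N5 measuring 1.32 Å, where it began with H5-N5 measuring 1.04 Å at the reactant end of the path. As to this distance, the blind forecast of 1.15 Å for H5-N5 at the transition state is 0.17 Å shorter than the calculated value.

The other hydrogen has its own pair of distances: the saddle point shows B4-H4 measuring 1.33 Å and H4-C9 measuring 1.64 Å.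

Lengths tell only part of how far a bond has come, and bond orders tell it more directly. A word on definitions: bond orders are Wiberg bond orders in the IAO basis and charges are IAO charges, at B3LYP-D3(BJ)/def2-SVP. For the two bonds of H5, at the transition state, H5-N5 and H5-N1 are about equally far along. For the two bonds of H4, B4-H4 has covered 33% of the way to its product bond order at the transition state, and H4-C9 has covered 28% of the way to its product bond order. Over the whole set, the four forming and breaking bonds have made 38% of their change in bond order on average. Both bonds of H4 fall below that average, so H5 is further along, and the guess that the move of H4 would be the more developed one does not hold. On where the saddle point lies between the two ends, the blind forecast that the transition state would be central does not hold: the transition state is early.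

What remains is the height of the climb. The convention comes once: barriers are counted from the separated molecules; unless something else is named they are given in free energy (low modes after Grimme, 1 M), in the gas phase, at ωB97M-V/def2-TZVP//B3LYP-D3(BJ)/def2-SVP. The step comes out with a reaction energy of -23.5 kcal/mol in free energy (low modes after Grimme, 1 M) between the separate, relaxed molecules of the two sides at ωB97M-V/def2-TZVP//B3LYP-D3(BJ)/def2-SVP in the gas phase. To reach the saddle point, the two molecules face a 22.0 kcal/mol barrier in free energy (low modes after Grimme, 1 M) above the separated molecules at ωB97M-V/def2-TZVP//B3LYP-D3(BJ)/def2-SVP in the gas phase. Set beside that number, the blind forecast of 25.0 kcal/mol for the barrier in free energy (low modes after Grimme, 1 M) above the separated molecules at ωB97M-V/def2-TZVP//B3LYP-D3(BJ)/def2-SVP in the gas phase lies 3.0 kcal/mol over the calculated value.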